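`FC(F)C[C:1](=[O:5])[CH2:7][SiH3:4]>>FC(F)C[C:1]([O:5][SiH3:4])=[CH2:7]`

`COC(=O)CC[C:1](=[O:5])[CH2:7][SiH3:4]>>COC(=O)CC[C:1]([O:5][SiH3:4])=[CH2:7]`

As drawn, from left to right, either reaction is a 1,3-shift of a silyl group from carbon to oxygen.

What stays the same in both reactions is the reacting core. Each reactant is a ketone: C1 carries a double bond to O5 and a single bond to the methylene carbon C7, and C7 carries the silyl group through its silicon atom, Si4. In the difluoromethyl member and the (methoxycarbonyl)methyl member alike, the new bond Si4-O5 forms and Si4-C7 breaks. C7-C1 rises to a double bond, and C1-O5 drops to a single bond. Each product is a silyl enol ether: C7 is a terminal methylene double-bonded to C1, and O5 bridges C1 and Si4. The remaining substituent on C1 is an unlabelled methylene carbon, present in both members and untouched by the shift. The one group that is changed stands on this carbon, which places it further off from the reacting atoms: neither on C1 nor next to it. In the difluoromethyl member, that group is a carbon bearing two fluorine atoms and one hydrogen. In the (methoxycarbonyl)methyl member, it is a methylene carbon bearing a methyl ester group, whose own carbonyl takes no part in the drawn change.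

For either member a barrier is the height above the reactant at its lowest located minimum; a gap is called only where it is larger than 1.0 kcal/mol; the barriers are given in electronic energy, all of them at B3LYP-D3(BJ)/def2-SVP; each structure is the one optimised in the gas phase, with the solvent model added by a single-point calculation.

The barriers in the gas phase are 33.2 kcal/mol for the difluoromethyl member and 32.2 kcal/mol for the (methoxycarbonyl)methyl member: 1.0 kcal/mol apart, and so too close to call.

In a conductor-like polarizable continuum model of toluene the barrier is 33.4 kcal/mol for the difluoromethyl member and 32.1 kcal/mol for the (methoxycarbonyl)methyl member; between the two lies a gap of 1.3 kcal/mol, the (methoxycarbonyl)methyl member being the lower.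

Between the gas phase and the conductor-like model of toluene the two barriers move by +0.2 kcal/mol (the difluoromethyl member) and -0.1 kcal/mol (the (methoxycarbonyl)methyl member); the gap between the two, counted as the (methoxycarbonyl)methyl member's barrier less the difluoromethyl member's, changes from -1.0 kcal/mol to -1.3 kcal/mol, by 0.3 kcal/mol.

Taking the counted pairs of the class together, 150 pairs of 150 reactions, a single barrier moves by a median of 0.4 kcal/mol, the gap of a pair by a median of 0.3 kcal/mol, signs left aside; eight of ten gaps stay within 0.6 kcal/mol; of the 98 pairs with a called gap in the gas phase the order is the same in the conductor-like model of toluene for 92, the other way round for none and too close to call for 6; this pair is among those counted.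

When a further pair of the class is taken up, the gap in the conductor-like model of toluene is estimated as the gap in the gas phase, plus or minus 0.6 kcal/mol in eight cases of ten; a single barrier moves further, though by less than twice as much: 0.4 kcal/mol in the median against 0.3 kcal/mol; the 0.6 kcal/mol comes from the spread of the gaps' moves and says nothing of the error of the continuum model.

This pair's gap moves by 0.3 kcal/mol, within the allowance of 0.6 kcal/mol; in the gas phase the two are too close to call; in the conductor-like model of toluene the (methoxycarbonyl)methyl member has the lower barrier.

How often such an estimate holds was counted on some computed cases of the class; for further cases it may hold less often.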